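`CO[C:5](=[O:9])[CH-:2][N+:1]#[C:7]c1ccccc1`

The one bond that has to be made is C7-O9, and none has to be broken outright, as `CO[C:5](=[O:9])[CH-:2][N+:1]#[C:7]c1ccccc1>>CO[c:5]1[o:9][c:7](-c2ccccc2)[n:1][cH:2]1` shows. As drawn, from left to right, this step is a ring closure of a C-acyl nitrile ylide to an oxazole. In the reactant, C2 carries one hydrogen and a formal negative charge, and it sits between N1 and C5. N1 carries a formal positive charge and is joined by a triple bond to C7, which bears a phenyl group. C5 is the carbonyl carbon of the methyl ester: it holds O9 by a double bond and also bears the methoxy group. O9 and C7 are the two ends of a chain of five atoms, running O9, C5, C2, N1, C7. Linking those ends closes the ring. C5-O9 drops to a single bond, and C2-C5 rises to a double bond. C7-N1 is drawn triple in the reactant and double in the product. What is new in the product is the five-membered oxazole ring: C7 now bears O9 as well as its phenyl group, C5 bears the methoxy group and O9 by single bonds, and both formal charges are gone. Counted from the reactant at its lowest located minimum: electronic energies, gas phase, geometries from B3LYP-D3(BJ)/def2-SVP throughout. Between B3LYP-D3(BJ)/def2-SVP and ωB97M-V/def2-TZVP this step's barrier moves by -0.4 kcal/mol: from 6.6 kcal/mol to 6.2 kcal/mol. In its class, 53 steps computed alike, the same change comes to -1.0 kcal/mol in the median and to between -2.0 kcal/mol and -0.1 kcal/mol in eight of ten: this step lies inside that span. The barrier at ωB97M-V/def2-TZVP of a next step computed alike is estimated by its barrier at B3LYP-D3(BJ)/def2-SVP with the class's median added, give or take 1.0 kcal/mol: the sum lay that near in eight of ten or more of the steps counted. Taken as it is, this step's barrier at B3LYP-D3(BJ)/def2-SVP misses the one at ωB97M-V/def2-TZVP by 0.4 kcal/mol; adding the median gives 5.6 kcal/mol and leaves 0.6 kcal/mol: within the allowance; for this one step adding the median widens the miss. The 53 steps counted include this step.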